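In `C=C/[CH:4]=[C:6](N1CCCC1)\[CH:5]=[CH:7]/[CH3:9]>>C=C[CH2:4]/[C:6](N1CCCC1)=[CH:5]\[CH:7]=[CH2:9]`, the bond H9-C4 has to be made and the bond H9-C9 has to be broken. That is one bond formed and one bond lost. H9 starts on C9, the methyl end of the chain, and ends on C4, the carbon that carries the vinyl group. Between these two carbons the chain runs through C7, C5 and C6, and C6 carries the nitrogen of a five-membered ring. What has to be known about the chain between them? The drawing answers that much: C9-C7 rises to a double bond, C5-C6 rises to a double bond, C7-C5 drops to a single bond and C6-C4 drops to a single bond. As drawn, from left to right, this step is a [1,5]-sigmatropic hydrogen shift.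

The drawing gives no height for the path, and a careful reader asks where any such height comes from. The saddle point and the minima on both sides were optimised at B3LYP-D3(BJ)/def2-SVP in the gas phase, and each other level here is a single point on those geometries. Two things stand open. How high is the barrier at the level of the geometry? And what do M06-2X/6-311+G(d,p) and PBE0-D3(BJ)/def2-SVP give on those structures?

Energies are given in electronic energy at B3LYP-D3(BJ)/def2-SVP in the gas phase and a barrier is counted from the reactant at its lowest located minimum, unless something else is named. The passage of the hydrogen from C9 to C4 costs a 36.1 kcal/mol barrier above the reactant at its lowest located minimum, in electronic energy at B3LYP-D3(BJ)/def2-SVP in the gas phase. Scored by the second level, the saddle point comes out at a 39.5 kcal/mol barrier above the reactant at its lowest located minimum, in electronic energy at M06-2X/6-311+G(d,p)//B3LYP-D3(BJ)/def2-SVP in the gas phase. The third level puts it at a 34.4 kcal/mol barrier above the reactant at its lowest located minimum, in electronic energy at PBE0-D3(BJ)/def2-SVP//B3LYP-D3(BJ)/def2-SVP in the gas phase.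

A barrier leaves open where the path ends, and that needs its own check. What separates the two end points? The level of the geometry has a reaction energy that comes to 4.6 kcal/mol between the reactant and the product, each at its lowest located minimum, in electronic energy at B3LYP-D3(BJ)/def2-SVP in the gas phase. The second level brings a reaction energy that comes to 4.0 kcal/mol between the reactant and the product, each at its lowest located minimum, in electronic energy at M06-2X/6-311+G(d,p)//B3LYP-D3(BJ)/def2-SVP in the gas phase. The third level brings a reaction energy that comes to 4.7 kcal/mol between the reactant and the product, each at its lowest located minimum, in electronic energy at PBE0-D3(BJ)/def2-SVP//B3LYP-D3(BJ)/def2-SVP in the gas phase.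

How far does each barrier stand from the one at the level of the geometry? Taking the second level to begin with, with B3LYP-D3(BJ)/def2-SVP as the reference, M06-2X/6-311+G(d,p)//B3LYP-D3(BJ)/def2-SVP gives a barrier, counted from the reactant at its lowest located minimum, that is 3.4 kcal/mol higher, in electronic energy in the gas phase. And for the third level, with B3LYP-D3(BJ)/def2-SVP as the reference, PBE0-D3(BJ)/def2-SVP//B3LYP-D3(BJ)/def2-SVP gives a barrier, counted from the reactant at its lowest located minimum, that is 1.7 kcal/mol lower, in electronic energy in the gas phase.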